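`Fc1cc(F)cc([C:3](=[CH2:8])/[CH:5]=[CH:11]\[CH:9]=[CH:1]/[CH3:2])c1`

H2-C8 is the bond that has to form and H2-C2 the bond that has to break in the reaction as drawn: `Fc1cc(F)cc([C:3](=[CH2:8])/[CH:5]=[CH:11]\[CH:9]=[CH:1]/[CH3:2])c1>>Fc1cc(F)cc(/[C:3]([CH3:8])=[CH:5]/[CH:11]=[CH:9]\[CH:1]=[CH2:2])c1`. The step drawn here, read from left to right, is a [1,7]-sigmatropic hydrogen shift. The reactant is an open chain of seven carbon atoms, running C8, C3, C5, C11, C9, C1, C2, with three carbon-carbon double bonds in alternation with single bonds: C3-C8, C5-C11 and C9-C1. At one end of the chain, C2 is a methyl group, and H2 is one of its three hydrogens. At the other end, C8 is a methylene end that bears two hydrogens. C3 is the one chain carbon with no hydrogen: it bears a six-membered aromatic carbon ring with two fluorine atoms, each meta to the chain. C5, C11, C9 and C1 each bear one hydrogen and no other substituent. The double bonds C5-C11 and C9-C1 are both drawn cis. H2 passes between the two ends of the chain: H2-C2 breaks and H2-C8 forms. The three double bonds each shift by one position along the chain. C3-C8, C11-C5 and C1-C9 each drop to a single bond, while C5-C3, C9-C11 and C2-C1 each rise to a double bond. No ring forms or opens, and the fluorinated ring keeps its place on C3. New in the product, `[CH2:2]=[CH:1]/[CH:9]=[CH:11]\[CH:5]=[C:3](/[CH3:8])c1cc(F)cc(F)c1`, are a methyl group at C8, a methylene end at C2, and a double bond from C3 to C5, across which the fluorinated ring stands trans to C11; the new double bond C9-C11 is drawn cis. The geometries come from B3LYP-D3(BJ)/def2-SVP; the barriers, electronic energies in the gas phase, count from the reactant at its lowest located minimum. +2.1 kcal/mol: by so much this step's barrier moves from B3LYP-D3(BJ)/def2-SVP, 19.7 kcal/mol, to B3LYP-D3(BJ)/def2-TZVP, 21.8 kcal/mol. Over 151 steps of the class, computed alike, that change has a median of +2.1 kcal/mol; its middle eight tenths run from +1.8 kcal/mol to +2.7 kcal/mol: this step lies inside that span. A next step of this class computed alike: its barrier at B3LYP-D3(BJ)/def2-SVP plus the class's median, give or take 0.6 kcal/mol, is what to expect at B3LYP-D3(BJ)/def2-TZVP: it held in eight of ten or more of these steps. Held against this step: the sum, 21.8 kcal/mol, lies 0.0 kcal/mol from the barrier at B3LYP-D3(BJ)/def2-TZVP, 21.8 kcal/mol: inside the allowance.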